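Student: When this three-atom molecule adds across the ring alkene, which bonds change, and in what sequence?

Tutor: Let us begin at the reactant end, with every bond still as drawn. One partner is `[N-:9]=[N+:8]=[O:4]`, a chain of three atoms: N9 at one end with a formal negative charge, N8 in the middle with a formal positive charge, and O4 at the other end. The other partner is `CC(=O)O[C:2]1=[CH:3]CCCC1`, a six-membered carbon ring with one double bond, C2-C3. C2 carries the acetoxy group through its oxygen; C3 carries a hydrogen. The product is `CC(=O)O[C@:2]12CCCC[C@H:3]1[N:9]=[N:8][O:4]2`.

Compare the two sides. O4-C2 forms, and N9-C3 forms. C2-C3 drops to a single bond, and O4-N8 is drawn one order down in the product. The atoms C2, C3, N9, N8 and O4 now make a new ring of five, joined to the carbocycle along the bond between C2 and C3. Both ends of the chain attach in the same step, so the reacting atoms form a ring of five atoms at the transition state as well.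

That leaves questions the drawings cannot settle. How high is the barrier? Where on the path does the transition state lie? Do the two new bonds change together or one after the other?

Two conventions are needed for what comes now. On energies, unless something else is named, an energy here is an electronic energy at B3LYP-D3(BJ)/def2-SVP in the gas phase, and a barrier is counted from the complex of the two partners. On the bonding, the bond orders are of Wiberg's kind, in the IAO basis and the charges are IAO charges.

Look at the two gaps that have to close, the one between oxygen and the acetoxy-bearing carbon and the one between nitrogen and the carbon with the hydrogen. In the calculation, at 5% of the stretch of the path in which the bonds change the electronic energy at B3LYP-D3(BJ)/def2-SVP in the gas phase is 18.6 kcal/mol above the complex of the two partners, with O4-C2 at 2.42 Å (bond order 0.06), N9-C3 at 2.36 Å (0.08).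

Next, the top of the path. The computed profile has a 30.5 kcal/mol barrier in electronic energy above the complex of the two partners at B3LYP-D3(BJ)/def2-SVP in the gas phase. Re-evaluating the energy on the same geometries yields a 34.3 kcal/mol barrier in electronic energy above the complex of the two partners at ωB97M-V/def2-TZVP//B3LYP-D3(BJ)/def2-SVP in the gas phase. As for its place, the transition state lies at 41% of the stretch of the path in which the bonds change.

Now move beyond the saddle point and look at the same two contacts again, each with its length and its bond order. On the product side, at 74% of the stretch of the path in which the bonds change the electronic energy at B3LYP-D3(BJ)/def2-SVP in the gas phase is 17.3 kcal/mol above the complex of the two partners, with O4-C2 at 1.81 Å (bond order 0.62), N9-C3 at 1.63 Å (0.86).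

Your question about the sequence remains, and the whole path speaks to it: along the path N9-C3 changes before O4-C2.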